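On seeing `O[N:3]1[CH2:1][N:8]=[CH:9][NH:7]1` and its open-chain product `[CH2-:1]/[N:8]=[CH:9]\[NH+:7]=[N:3]/O`, the forecaster thought of a ring opening in which one bond gives way and its electron pair is divided unevenly. As drawn, the reactant is a five-membered ring in which N3 bears a hydroxyl group and is joined to C1 and to N7. The bond C1-N3 breaks, and the product carries a formal negative charge on C1 and a formal positive charge on N7. In the drawn structures N3-N7 rises to a double bond.

The forecaster reasoned that the lone pair on N7 would push toward N3 while C1 departs with the bonding pair. It reasoned that the negative charge on C1 would be spread over the neighbouring imine unit of N8 and C9. The forecaster pictured the product as an open chain with separated charges, and it expected such a species to lie high above the ring where no surroundings support the charges. The forecaster argued that the charge separation would pay off only once the bond is largely gone, so the saddle point should look like the product. From this the forecaster inferred that the breaking bond would be stretched past the midpoint of its change. For the barrier the forecaster judged that opening the ring would release little energy, and it thought that making a carbanion beside a cationic nitrogen would be costly. It expected conjugation along the chain and the push from N7 to ease that cost only in part.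

The geometry comes before the energies. The optimised ring has a C1-N3 distance of 1.50 Å at the reactant end of the path, and the saddle point has a C1-N3 distance of 2.54 Å at the transition state. On this separation, the forecast of 2.15 Å for C1-N3 is 0.39 Å shorter than the calculated value.

For the electronic structure, bond orders are Wiberg bond orders in the IAO basis and charges are IAO charges, at B3LYP-D3(BJ)/def2-SVP. The breaking contact appears as C1-N3 with a bond order of 0.35 at the transition state, while the nitrogen-nitrogen link appears as N3-N7 with a bond order of 1.22. Along the imine side the calculation finds C1-N8 with a bond order of 1.53 and C9-N8 with a bond order of 1.53. The carbon end goes from C1 with a charge of -0.05 e at the reactant end of the path to C1 with a charge of -0.15 e at the transition state. Its former partner goes from N3 with a charge of -0.05 e at the reactant end of the path to N3 with a charge of -0.20 e at the transition state. In terms of progress, C1-N3 stands at 74% of its change in bond order, and the path has a single stage. The blind forecast that the transition state would be late holds: this is a late transition state.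

A convention is needed for the energies: unless something else is named, an energy here is an electronic energy at M06-2X/def2-TZVP on geometries from B3LYP-D3(BJ)/def2-SVP in the gas phase, and a barrier is counted from the minimum at the reactant end of the path. The open chain is reached with a 39.9 kcal/mol reaction energy in electronic energy between the minima at the two ends of the path at M06-2X/def2-TZVP//B3LYP-D3(BJ)/def2-SVP in the gas phase. The climb to the saddle point is a barrier in electronic energy above the minimum at the reactant end of the path at M06-2X/def2-TZVP//B3LYP-D3(BJ)/def2-SVP in the gas phase that comes to 49.3 kcal/mol. Regarding this height, the blind forecast of 42.0 kcal/mol for the barrier in electronic energy above the minimum at the reactant end of the path at M06-2X/def2-TZVP//B3LYP-D3(BJ)/def2-SVP in the gas phase lies 7.3 kcal/mol under the calculated value.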